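`C[CH:6]=[N+:5]=[N-:2].COC(OC)[C:1](C)=[CH2:9]`

C6-C9 and N2-C1 are the two new bonds that form in `C[CH:6]=[N+:5]=[N-:2].COC(OC)[C:1](C)=[CH2:9]>>COC(OC)[C@@:1]1(C)[N:2]=[N:5][C@H:6](C)[CH2:9]1`. C9-C1 drops to a single bond, and C6-N5 drops to a single bond. The drawn product carries a five-membered ring, with a methyl group on C6, and on C1 a methyl group beside a carbon bearing two methoxy groups.

As drawn, from left to right, this step is a 1,3-dipolar cycloaddition of a diazo compound to an alkene.

One saddle point lies between these two ends. How high is it, and what becomes of that number when the kind of energy changes?

The setting, unless another is named: electronic energy, ωB97M-V/def2-TZVP//B3LYP-D3(BJ)/def2-SVP, the gas phase, with a barrier measured from the separated molecules. For this saddle point the calculation finds a barrier that comes to 12.2 kcal/mol in electronic energy above the separated molecules at ωB97M-V/def2-TZVP//B3LYP-D3(BJ)/def2-SVP in the gas phase.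

What does vibration do to that number? Zero-point energy is the energy of vibration that a molecule retains in its lowest vibrational state. Once it is included, the step has a barrier that comes to 13.7 kcal/mol in electronic energy with zero-point energy above the separated molecules at ωB97M-V/def2-TZVP//B3LYP-D3(BJ)/def2-SVP in the gas phase. Written as a shift, the barrier, counted from the separated molecules, rises by 1.5 kcal/mol when electronic energy with zero-point energy takes the place of electronic energy at B3LYP-D3(BJ)/def2-SVP in the gas phase.

Where does enthalpy place the saddle point? The answer is a barrier that comes to 13.0 kcal/mol in enthalpy above the separated molecules at ωB97M-V/def2-TZVP//B3LYP-D3(BJ)/def2-SVP in the gas phase. Written as a shift, the barrier, counted from the separated molecules, moves by 0.8 kcal/mol when enthalpy takes the place of electronic energy at B3LYP-D3(BJ)/def2-SVP in the gas phase: the two values count as about the same.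

And free energy? The harmonic treatment yields a barrier that comes to 26.7 kcal/mol in free energy (harmonic, 1 atm) above the separated molecules at ωB97M-V/def2-TZVP//B3LYP-D3(BJ)/def2-SVP in the gas phase. Its shift can be stated too: the barrier, counted from the separated molecules, rises by 14.5 kcal/mol when free energy (harmonic, 1 atm) takes the place of electronic energy at B3LYP-D3(BJ)/def2-SVP in the gas phase.

What do the low modes change? Their treatment after Grimme yields a barrier that comes to 27.1 kcal/mol in free energy (low modes after Grimme, 1 atm) above the separated molecules at ωB97M-V/def2-TZVP//B3LYP-D3(BJ)/def2-SVP in the gas phase. Stated as a shift, the barrier, counted from the separated molecules, rises by 14.9 kcal/mol when free energy (low modes after Grimme, 1 atm) takes the place of electronic energy at B3LYP-D3(BJ)/def2-SVP in the gas phase.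

Which number belongs to the other standard state? The harmonic treatment gives a barrier that comes to 24.8 kcal/mol in free energy (harmonic, 1 M) above the separated molecules at ωB97M-V/def2-TZVP//B3LYP-D3(BJ)/def2-SVP in the gas phase. Its shift reads like this: the barrier, counted from the separated molecules, rises by 12.6 kcal/mol when free energy (harmonic, 1 M) takes the place of electronic energy at B3LYP-D3(BJ)/def2-SVP in the gas phase. The treatment after Grimme gives a barrier that comes to 25.2 kcal/mol in free energy (low modes after Grimme, 1 M) above the separated molecules at ωB97M-V/def2-TZVP//B3LYP-D3(BJ)/def2-SVP in the gas phase. Here too there is a shift: the barrier, counted from the separated molecules, rises by 13.0 kcal/mol when free energy (low modes after Grimme, 1 M) takes the place of electronic energy at B3LYP-D3(BJ)/def2-SVP in the gas phase.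

Where does the step lead?

The step has a -38.3 kcal/mol reaction energy in electronic energy between the minima at the two ends of the path at ωB97M-V/def2-TZVP//B3LYP-D3(BJ)/def2-SVP in the gas phase. It also shows a -30.5 kcal/mol reaction energy in electronic energy between the minima at the two ends of the path at B3LYP-D3(BJ)/def2-SVP in the gas phase.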